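`Fc1c(F)c(F)c(-c2ccc[c:9]([N+:6]#[C-:8])c2)c(F)c1F`

The bond C9-C8 has to be made and the bond C9-N6 has to be broken in `Fc1c(F)c(F)c(-c2ccc[c:9]([N+:6]#[C-:8])c2)c(F)c1F>>Fc1c(F)c(F)c(-c2ccc[c:9]([C:8]#[N:6])c2)c(F)c1F`. These two bonds are all that the step changes: one ring carbon exchanges one partner for another.

Which atoms stand at these bonds in the reactant? C9 is a carbon of the six-membered ring that bears only hydrogen atoms besides its two substituents. Through N6 it carries the isocyano group, and N6, with a formal positive charge, is joined by a triple bond to the terminal carbon C8, which has a formal negative charge.

What else does the molecule carry? A second six-membered ring is bonded to this ring, meta to C9, and holds five fluorine atoms. Its carbon-fluorine bonds and the single bond between the rings stand unchanged on both sides of the arrow.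

What does the product look like at the same place? C9 now carries C8, and N6 has become the terminal atom: the isocyano group has given way to a cyano group, attached through carbon. A triple bond between C8 and N6 is drawn on both sides of the arrow. The product as drawn bears no formal charges.

What kind of step is this, then? No atom enters or leaves, and reactant and product are isomers. C8 and N6 stay joined, and the pair stays on C9. Only the end attached to the ring differs.

How high is the barrier to this exchange at C9?

No structure was relaxed in a solvent: each number there rests on single points at the gas-phase geometries and is set against the gas phase; energies are electronic, at B3LYP-D3(BJ)/def2-SVP, the barrier counted from the minimum at the reactant end of the path; 0.5 kcal/mol or less counts as about the same. For the exchange of N6 for C8 at C9, the calculation finds a barrier of 42.3 kcal/mol in the gas phase.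

In acetonitrile the conductor-like model raises the barrier by 0.3 kcal/mol and SMD lowers it by 0.5 kcal/mol: both count as about the same as in the gas phase. In toluene the conductor-like model raises the barrier by 0.2 kcal/mol and SMD lowers it by 0.3 kcal/mol: both count as about the same as in the gas phase. Between the two solvents in the conductor-like model the barrier differs by 0.1 kcal/mol, which counts as about the same.

By charge is meant the IAO charge. The labelled atoms are C9, the ring carbon that carries the group as drawn, and N6 and C8, the nitrogen and the carbon of that group; at them C9-N6 breaks and C9-C8 forms. Signs aside, the labelled atoms bear about as much charge at the transition state as at the reactant end of the path. Take 100 steps computed alike whose labelled atoms bear about as much charge, signs aside, at the transition state: acetonitrile in the conductor-like model lowers the barrier in 48 of them, leaves it about the same in 35 and raises it in 17; this step is among the 35 with about the same barrier; in SMD acetonitrile leaves this step's barrier about the same.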